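How high is the barrier for this step on the difluoromethyl ring, and which bonds does it touch?

Good question; take the drawing atom by atom: `FC(F)[C@@H:2]1[CH:9]=[CH:1][CH:7]=[CH:3]1>>FC(F)[C:2]1=[CH:9][CH:1]=[CH:7][CH2:3]1`. On the left, C2 is the ring carbon that carries the difluoromethyl group. It also carries H2, so it has four single bonds and takes part in neither ring double bond. Next to C2 stand its two ring neighbours, C9 and C3, and each of them bears one hydrogen of its own. C9 is double-bonded to C1, C3 is double-bonded to C7, and C1 and C7 are joined by a single bond. The ring has five carbon atoms, in the reactant and in the product alike.

Now look at the right-hand side. The difluoromethyl group is still bonded to C2, but the former H2 is now bonded to C3, which carries two hydrogens and has become the saturated ring carbon. So the hydrogen has moved to a neighbouring ring carbon, and the group has stayed where it was. In the same step H2-C2 breaks and H2-C3 forms. Around the ring, C7-C3 drops to a single bond and C1-C7 rises to a double bond. On the other side, C9-C1 drops to a single bond and C2-C9 rises to a double bond. Each double bond has shifted by one position, and the ring still has two of them. No bond at either fluorine changes. Reactant and product are isomers, with the same atoms in a new arrangement. How high the hop stands is a question for the calculation.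

Each number in a solvent rests on single points at the gas-phase geometries, in electronic energy at B3LYP-D3(BJ)/def2-SVP, and is set against the gas phase; the barrier is counted from the minimum at the reactant end of the path; up to 0.5 kcal/mol counts as about the same. In the calculation, the passage of H2 from C2 to C3 has a barrier of 27.0 kcal/mol in the gas phase. In acetonitrile the conductor-like model lowers the barrier by 0.5 kcal/mol and SMD lowers it by 1.0 kcal/mol: the first counts as about the same as in the gas phase. In toluene the conductor-like model lowers the barrier by 0.3 kcal/mol and SMD lowers it by 0.6 kcal/mol: the first counts as about the same as in the gas phase. In the conductor-like model the barrier comes out about the same in acetonitrile and in toluene: 0.2 kcal/mol apart. The charges are IAO charges. The named atoms are the ring carbons C1, C2, C3, C7 and C9 and the migrating hydrogen H2; at them H2-C2 breaks, H2-C3 forms, C2-C9 and C1-C7 rise to double bonds, and C9-C1 and C7-C3 drop to single bonds. Signs aside, the named atoms bear 0.21 e more charge at the transition state than at the reactant end of the path. In every 100 steps computed alike whose named atoms bear over 0.10 e more charge, signs aside, at the transition state, acetonitrile in the conductor-like model lowers the barrier in 71, raises it in 9 and leaves it about the same in 20: this step belongs to the 20 with about the same barrier; in SMD acetonitrile lowers this step's barrier.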